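`Clc1ccccc1-[c:7]1[n:4][n:5][cH:10][n:3][n:6]1.CO[C:2]#[CH:9]>>CO[C:2]1=[CH:9][C@:7]2(c3ccccc3Cl)[N:4]=[N:5][C@H:10]1[N:3]=[N:6]2`

`Clc1ccccc1-[c:7]1[n:4][n:5][cH:10][n:3][n:6]1.C[C:2]#[CH:9]>>C[C:2]1=[CH:9][C@:7]2(c3ccccc3Cl)[N:4]=[N:5][C@H:10]1[N:3]=[N:6]2`

The two reactions drawn here belong to one class: read from left to right, each is a Diels-Alder reaction of an azine with an alkyne.

The azine is the same molecule in both reactions: a tetrazine, a six-membered ring of four nitrogen atoms and two carbon atoms. Around the ring the atoms are C7, N4, N5, C10, N3 and N6, and N6 closes back onto C7. C7 carries a chlorophenyl group, with the chlorine on the carbon beside the ring bond, and C10 carries a hydrogen atom. The alkyne has a constant end as well: C9 is a terminal carbon with one hydrogen atom, triple-bonded to C2. In each reaction two bonds form, C7-C9 and C10-C2, so the alkyne links the two ring carbons across the ring. No bond breaks as drawn. C9-C2 becomes a double bond. C7-N4, N5-C10, C7-N6 and N3-C10 each drop to a single bond, and N4-N5 and N6-N3 each rise to a double bond. The one group that changes stands on C2, an atom that gains a bond: in the methoxy member it is a methoxy group, attached through its oxygen, and in the methyl member a methyl group, attached through its carbon. Each product is bicyclic: C7 and C10 are bridgeheads, linked by three two-atom bridges, C9-C2, N4-N5 and N6-N3. All four nitrogen atoms stay in the product.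

Both kinds of energy are computed on one set of geometries, optimised at B3LYP-D3(BJ)/def2-SVP, with the harmonic frequencies from there; at 1.0 kcal/mol or less a gap counts as too close to call; the level and the medium stay the same throughout: B3LYP-D3(BJ)/def2-SVP, in the gas phase; both members' barriers are counted from the separated molecules; to get the zero-point-corrected energy, the harmonic vibrations' zero-point energy is added to the electronic energy.

The methoxy member's barrier stands at 10.8 kcal/mol and the methyl member's at 11.6 kcal/mol in electronic energy, a gap of 0.8 kcal/mol: too close to call.

In the zero-point-corrected energy, the methoxy member has a barrier of 11.7 kcal/mol and the methyl member one of 13.0 kcal/mol, a gap of 1.3 kcal/mol with the methoxy member as the lower.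

The methoxy member's barrier moves by +0.9 kcal/mol from electronic energy to the zero-point-corrected energy, the methyl member's by +1.4 kcal/mol; the gap, the methyl member's barrier less the methoxy member's, goes from +0.8 kcal/mol to +1.3 kcal/mol: a move of 0.5 kcal/mol.

Over 150 counted pairs, made of 119 reactions of this class, 1.2 kcal/mol is the median size of a barrier's move and 0.2 kcal/mol that of a gap's; eight of ten gaps move by 0.3 kcal/mol or less; taken over the 74 pairs whose gap is called in electronic energy: the same order in the zero-point-corrected energy in 73, the other order in none, too close to call in 1; this pair is one of those counted.

Should a further pair of this class come up, the gap in the zero-point-corrected energy is estimated as the gap in electronic energy, plus or minus 0.3 kcal/mol in eight cases of ten; against a gap's 0.2 kcal/mol, a barrier's own median move is 1.2 kcal/mol: twice as much or more; what is counted is what the change of the kind of energy does to a pair's gap, not the error of the harmonic treatment.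

For this pair the gap's move is 0.5 kcal/mol: beyond the 0.3 kcal/mol that covers eight cases of ten; the order of the two is too close to call in electronic energy and called in the zero-point-corrected energy, with the methoxy member the lower.

How often such an estimate holds was counted on some computed cases of the class; for further cases it may hold less often.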